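`CC(C)(C)[C:6]1=[C:5](Cl)[CH2:8][S:7](=O)(=O)[CH2:3]1>>CC(C)(C)[C:6]([C:5](Cl)=[CH2:8])=[CH2:3].O=[S:7]=O`

`C[Si](C)(C)[C:6]1=[C:5](Cl)[CH2:8][S:7](=O)(=O)[CH2:3]1>>C[Si](C)(C)[C:6]([C:5](Cl)=[CH2:8])=[CH2:3].O=[S:7]=O`

The two reactions drawn here belong to one class: read from left to right, each is a cheletropic loss of sulfur dioxide from a 3-sulfolene to a diene.

Both reactions share one core: a five-membered ring of four carbon atoms and one sulfur atom, with a carbon-carbon double bond in the ring. In each reactant the double bond joins C6 and C5, C5 bears a chlorine atom, and S7 bears two oxygen atoms and is bonded to the methylene carbons C8 and C3. The bond changes are the same in the tert-butyl member and the trimethylsilyl member. C8-S7 and C3-S7 break, and no new connection between atoms appears. C5-C6 drops to a single bond, while C8-C5 and C6-C3 each rise to a double bond. The one group that differs stands on C6. In the tert-butyl member a carbon atom bearing three methyl groups is bonded to C6, and in the trimethylsilyl member a silicon atom bearing three methyl groups is bonded to C6. C6 holds neither breaking bond, and it is bonded directly to C3, one of the two carbons that lose a bond to S7. Each reaction gives sulfur dioxide and an open-chain diene whose chain runs C8, C5, C6, C3, with methylene ends at C8 and C3, the chlorine atom on C5 and the varied group on C6.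

Either member's barrier starts from the reactant at its lowest located minimum; which barrier is the lower is said only for gaps over 1.0 kcal/mol; each structure is the one optimised at B3LYP-D3(BJ)/def2-SVP, whatever the level of its energy; every barrier below is an electronic energy in the gas phase.

At M06-2X/def2-TZVP the barrier is 34.9 kcal/mol for the tert-butyl member and 32.9 kcal/mol for the trimethylsilyl member: the two lie 2.0 kcal/mol apart, and the trimethylsilyl member has the lower barrier.

The tert-butyl member's barrier stands at 36.9 kcal/mol and the trimethylsilyl member's at 34.9 kcal/mol at ωB97M-V/def2-TZVP; between the two lies a gap of 2.0 kcal/mol, the trimethylsilyl member being the lower.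

With the change of level the tert-butyl member's barrier moves by +2.0 kcal/mol and the trimethylsilyl member's by +2.0 kcal/mol: taken as the trimethylsilyl member's barrier less the tert-butyl member's, the gap is -2.0 kcal/mol before the change and after, the same to the tenth.

With 397 pairs of 293 reactions of this class counted, the sizes of the moves have these medians: 2.1 kcal/mol for a barrier, 0.2 kcal/mol for a gap; for eight of ten gaps the move is 0.4 kcal/mol or less; among the 240 pairs with a called gap at M06-2X/def2-TZVP the order is the same at ωB97M-V/def2-TZVP for 227, the other way round for none and too close to call for 13; this pair is one of those counted.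

When a further pair of the class is taken up, the estimate of the gap at ωB97M-V/def2-TZVP is the gap at M06-2X/def2-TZVP, to within 0.4 kcal/mol in eight cases of ten; a single barrier is another matter: its median move, 2.1 kcal/mol, is at least twice the gap's, 0.2 kcal/mol; what is counted is what the change of level does to a pair's gap, not the error of either level.

This pair's gap moves by 0.0 kcal/mol, within the allowance of 0.4 kcal/mol; and the order stands: the lower barrier is the trimethylsilyl member's at M06-2X/def2-TZVP and at ωB97M-V/def2-TZVP.

How often such an estimate holds was counted on some computed cases of the class; for further cases it may hold less often.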